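What sits on the reacting atoms? The drawing tells: `C/[N:8]=[CH:6]/[O:1][c:5]1ncc(C2CC2)cn1>>C[N:8]([CH:6]=[O:1])[c:5]1ncc(C2CC2)cn1`. N8 carries a methyl group and is double-bonded to C6. C6 carries one hydrogen and is single-bonded to O1, and O1 is attached to C5. C5 stands in a pyrimidine ring between the two ring nitrogens, and a cyclopropyl group sits on the ring carbon opposite C5. As drawn, from left to right, this step is a Chapman rearrangement. What must change? C5-N8 forms, C5-O1 breaks, O1-C6 rises to a double bond and C6-N8 drops to a single bond.

What should that cost? The forecaster pictured N8, C6, O1 and C5 close together at the saddle point. Such a tight arrangement should cost energy. The forecaster reasoned that C5 should be strongly electrophilic between its two ring nitrogens. The forecaster judged that the bond from C5 to O1 would be readily cleaved. The forecaster concluded that these electronics would help and that the tight arrangement would still exact a price. Energy should also be released overall, since an amide carbonyl should be much more stable than an imine plus an aryl ether link. The forecaster expected conjugation of the amide nitrogen with the ring to add stabilization.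

What has to be fixed before a number can answer? The level is ωB97M-V/def2-TZVP//B3LYP-D3(BJ)/def2-SVP in the gas phase, the energies are given in electronic energy and a barrier is counted from the reactant at its lowest located minimum, unless something else is named. The calculation finds a 37.1 kcal/mol barrier above the reactant at its lowest located minimum, in electronic energy at ωB97M-V/def2-TZVP//B3LYP-D3(BJ)/def2-SVP in the gas phase. The blind forecast of 33.0 kcal/mol for the barrier in electronic energy above the reactant at its lowest located minimum at ωB97M-V/def2-TZVP//B3LYP-D3(BJ)/def2-SVP in the gas phase proved 4.1 kcal/mol too low.

Which kind of energy is meant, though? With zero-point energy the step has a 35.9 kcal/mol barrier above the reactant at its lowest located minimum, in electronic energy with zero-point energy at ωB97M-V/def2-TZVP//B3LYP-D3(BJ)/def2-SVP in the gas phase. Enthalpy brings a 35.7 kcal/mol barrier above the reactant at its lowest located minimum, in enthalpy at ωB97M-V/def2-TZVP//B3LYP-D3(BJ)/def2-SVP in the gas phase. The harmonic free energy gives a 39.1 kcal/mol barrier above the reactant at its lowest located minimum, in free energy (harmonic, 1 atm) at ωB97M-V/def2-TZVP//B3LYP-D3(BJ)/def2-SVP in the gas phase. And the soft vibrations? The treatment of low modes after Grimme gives each vibration an entropy between that of a harmonic oscillator and that of a free rotor, closer to the rotor the softer the vibration, while zero-point energy and enthalpy stay harmonic. That treatment yields a 37.5 kcal/mol barrier above the reactant at its lowest located minimum, in free energy (low modes after Grimme, 1 atm) at ωB97M-V/def2-TZVP//B3LYP-D3(BJ)/def2-SVP in the gas phase. What does the standard state do? The harmonic treatment gives a 39.1 kcal/mol barrier above the reactant at its lowest located minimum, in free energy (harmonic, 1 M) at ωB97M-V/def2-TZVP//B3LYP-D3(BJ)/def2-SVP in the gas phase, and the treatment after Grimme gives a 37.5 kcal/mol barrier above the reactant at its lowest located minimum, in free energy (low modes after Grimme, 1 M) at ωB97M-V/def2-TZVP//B3LYP-D3(BJ)/def2-SVP in the gas phase.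

Does the functional matter as well? Level after level on the same structures (the saddle point and the minima on both sides, from B3LYP-D3(BJ)/def2-SVP), the barrier in electronic energy above the reactant at its lowest located minimum in the gas phase reads 35.6 kcal/mol at B3LYP-D3(BJ)/def2-SVP, 36.8 kcal/mol at B3LYP/6-31G(d), 39.7 kcal/mol at M06-2X/6-31G(d), 37.0 kcal/mol at ωB97X-D/def2-TZVP and 37.1 kcal/mol at ωB97M-V/def2-TZVP. Set against the geometry's own level, going from B3LYP-D3(BJ)/def2-SVP to B3LYP/6-31G(d)//B3LYP-D3(BJ)/def2-SVP, in electronic energy in the gas phase, raises the barrier, counted from the reactant at its lowest located minimum, by 1.2 kcal/mol. In the same comparison, going from B3LYP-D3(BJ)/def2-SVP to M06-2X/6-31G(d)//B3LYP-D3(BJ)/def2-SVP, in electronic energy in the gas phase, raises the barrier, counted from the reactant at its lowest located minimum, by 4.1 kcal/mol. Going from B3LYP-D3(BJ)/def2-SVP to ωB97X-D/def2-TZVP//B3LYP-D3(BJ)/def2-SVP, in electronic energy in the gas phase, raises the barrier, counted from the reactant at its lowest located minimum, by 1.4 kcal/mol.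

Where does the step lead? The path ends with a reaction energy of -16.1 kcal/mol between the minima at the two ends of the path, in electronic energy at ωB97M-V/def2-TZVP//B3LYP-D3(BJ)/def2-SVP in the gas phase. The geometry's own level gives a reaction energy of -19.8 kcal/mol between the minima at the two ends of the path, in electronic energy at B3LYP-D3(BJ)/def2-SVP in the gas phase. Beside these stands a reaction energy of -23.7 kcal/mol between the reactant and the product, each at its lowest located minimum, in electronic energy at ωB97M-V/def2-TZVP//B3LYP-D3(BJ)/def2-SVP in the gas phase. The blind forecast of -17.0 kcal/mol for the reaction energy in electronic energy between the reactant and the product, each at its lowest located minimum at ωB97M-V/def2-TZVP//B3LYP-D3(BJ)/def2-SVP in the gas phase proved 6.7 kcal/mol too high.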